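A: Take `CCOC(=O)[C@:8]1([N+:3](=[O:5])[O-:4])CCCC[CH2:7]1>>CCOC(=O)[C:8]1=[CH:7]CCCC1.[N:3](=[O:5])[OH:4]`: H7-O4 has to form, and H7-C7 and C8-N3 have to break. As drawn, from left to right, this step is a five-centre loss of nitrous acid from a nitroalkane.

B: Where does H7 start, and where does it have to go?

A: H7 starts on C7, the ring carbon next to C8. N3 is bonded to C8, and O4 is bonded to N3. H7 ends on O4. C7-C8 rises to a double bond, and the ester group stays on C8.

B: Where do the structures come from?

A: The saddle point and the minima on both sides were optimised at B3LYP-D3(BJ)/def2-SVP, in gas phase. The optimised saddle point is s-cis: the oxygen of the non-reacting carbonyl group on C8 stands on the same side of its bond to C8 as the forming double bond C7-C8. Every other level here is a single point on those structures.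

B: Then two questions stay open. How far does the barrier differ from level to level, and what is its value at each one?

A: For the numbers here, unless something else is named, barriers are counted from the reactant at its lowest located minimum and given in electronic energy, in the gas phase, at B3LYP-D3(BJ)/def2-SVP. Start with the basis set: for this saddle point, going from B3LYP-D3(BJ)/def2-SVP to B3LYP-D3(BJ)/def2-TZVP//B3LYP-D3(BJ)/def2-SVP, in electronic energy in the gas phase, lowers the barrier, counted from the reactant at its lowest located minimum, by 1.7 kcal/mol.

B: And a change of functional, with the basis set held?

A: In the calculation, going from B3LYP-D3(BJ)/def2-SVP to ωB97X-D/def2-SVP//B3LYP-D3(BJ)/def2-SVP, in electronic energy in the gas phase, raises the barrier, counted from the reactant at its lowest located minimum, by 6.2 kcal/mol.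

B: What do the other two basis sets do with that functional?

A: With the first of them, going from B3LYP-D3(BJ)/def2-SVP to ωB97X-D/def2-TZVP//B3LYP-D3(BJ)/def2-SVP, in electronic energy in the gas phase, raises the barrier, counted from the reactant at its lowest located minimum, by 4.3 kcal/mol. With the second, going from B3LYP-D3(BJ)/def2-SVP to ωB97X-D/6-311+G(d,p)//B3LYP-D3(BJ)/def2-SVP, in electronic energy in the gas phase, raises the barrier, counted from the reactant at its lowest located minimum, by 4.2 kcal/mol.

B: One functional remains.

A: For this step, going from B3LYP-D3(BJ)/def2-SVP to M06-2X/def2-TZVP//B3LYP-D3(BJ)/def2-SVP, in electronic energy in the gas phase, raises the barrier, counted from the reactant at its lowest located minimum, by 6.3 kcal/mol.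

B: Now the barriers themselves, in the same order. What is the starting value?

A: The loss of H7 and N3 from the reactant carries a barrier of 41.5 kcal/mol at B3LYP-D3(BJ)/def2-SVP in the gas phase, in electronic energy, above the reactant at its lowest located minimum. With the basis set changed, the step has a barrier of 39.8 kcal/mol at B3LYP-D3(BJ)/def2-TZVP//B3LYP-D3(BJ)/def2-SVP in the gas phase, in electronic energy, above the reactant at its lowest located minimum.

B: And with the second functional?

A: The calculation finds a barrier of 47.7 kcal/mol at ωB97X-D/def2-SVP//B3LYP-D3(BJ)/def2-SVP in the gas phase, in electronic energy, above the reactant at its lowest located minimum, then a barrier of 45.8 kcal/mol at ωB97X-D/def2-TZVP//B3LYP-D3(BJ)/def2-SVP in the gas phase, in electronic energy, above the reactant at its lowest located minimum. The third basis set gives the step a barrier of 45.7 kcal/mol at ωB97X-D/6-311+G(d,p)//B3LYP-D3(BJ)/def2-SVP in the gas phase, in electronic energy, above the reactant at its lowest located minimum.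

B: And the remaining level?

A: There the computed step has a barrier of 47.8 kcal/mol at M06-2X/def2-TZVP//B3LYP-D3(BJ)/def2-SVP in the gas phase, in electronic energy, above the reactant at its lowest located minimum.

B: What separates the two sides of the reaction, level by level?

A: For the step as drawn, the calculation finds a 21.4 kcal/mol reaction energy at B3LYP-D3(BJ)/def2-SVP in the gas phase, in electronic energy, between the separate, relaxed molecules of the two sides. With the basis set changed, the two sides stand at a 14.0 kcal/mol reaction energy at B3LYP-D3(BJ)/def2-TZVP//B3LYP-D3(BJ)/def2-SVP in the gas phase, in electronic energy, between the separate, relaxed molecules of the two sides.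

B: The second functional, with its three basis sets?

A: Those three levels come to a 23.8 kcal/mol reaction energy at ωB97X-D/def2-SVP//B3LYP-D3(BJ)/def2-SVP in the gas phase, in electronic energy, between the separate, relaxed molecules of the two sides, a 17.1 kcal/mol reaction energy at ωB97X-D/def2-TZVP//B3LYP-D3(BJ)/def2-SVP in the gas phase, in electronic energy, between the separate, relaxed molecules of the two sides and an 18.7 kcal/mol reaction energy at ωB97X-D/6-311+G(d,p)//B3LYP-D3(BJ)/def2-SVP in the gas phase, in electronic energy, between the separate, relaxed molecules of the two sides.

B: And the last one?

A: The computed step closes the set with a 16.0 kcal/mol reaction energy at M06-2X/def2-TZVP//B3LYP-D3(BJ)/def2-SVP in the gas phase, in electronic energy, between the separate, relaxed molecules of the two sides.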